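`CCOc1cc2[c:9]([C:7](=[O:6])[O-:5])[n:8][o:10][c:2]2cc1F`

Question: how high is the barrier of this step, and which number does it take for each kind of energy and each starting point of the count?

In the reactant, the carboxylate carbon C7 sits on C9, C9 is bonded to N8, N8 to O10, and O10 to C2. The five-membered ring of the reactant is fused to a benzene ring, which also carries an ethoxy group and a fluorine atom on neighbouring carbons. The step as drawn is `CCOc1cc2[c:9]([C:7](=[O:6])[O-:5])[n:8][o:10][c:2]2cc1F>>CCOc1cc([C:9]#[N:8])[c:2]([O-:10])cc1F.[C:7](=[O:6])=[O:5]`. Two bonds break, C7-C9 and N8-O10. C9 and N8 become the cyano group, O10 ends as a negatively charged oxygen on C2, and C7 leaves with O5 and O6 as carbon dioxide.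

The step drawn here, read from left to right, is a Kemp decarboxylation, in which a 1,2-benzisoxazole-3-carboxylate loses carbon dioxide as the N-O bond breaks, drawn as one step.

How high is the saddle point of this step, and what happens to that figure when other kinds of energy replace the bare electronic energy? Energies are given in electronic energy at ωB97M-V/def2-TZVP//B3LYP-D3(BJ)/ma-def2-SVP (with p functions on hydrogen) in a conductor-like polarizable continuum model of acetonitrile and a barrier is counted from the reactant at its lowest located minimum, unless something else is named; the geometries were optimised in that medium too. The bare electronic energy of the saddle point amounts to a 29.1 kcal/mol barrier at ωB97M-V/def2-TZVP//B3LYP-D3(BJ)/ma-def2-SVP (with p functions on hydrogen) in a conductor-like polarizable continuum model of acetonitrile, in electronic energy, above the reactant at its lowest located minimum. Zero-point energy brings a 26.2 kcal/mol barrier at ωB97M-V/def2-TZVP//B3LYP-D3(BJ)/ma-def2-SVP (with p functions on hydrogen) in a conductor-like polarizable continuum model of acetonitrile, in electronic energy with zero-point energy, above the reactant at its lowest located minimum.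

The enthalpy of activation is the difference in heat content between the transition state and the reactant at constant pressure. The enthalpy gives a 26.7 kcal/mol barrier at ωB97M-V/def2-TZVP//B3LYP-D3(BJ)/ma-def2-SVP (with p functions on hydrogen) in a conductor-like polarizable continuum model of acetonitrile, in enthalpy, above the reactant at its lowest located minimum. Free energy in the harmonic treatment comes to a 25.5 kcal/mol barrier at ωB97M-V/def2-TZVP//B3LYP-D3(BJ)/ma-def2-SVP (with p functions on hydrogen) in a conductor-like polarizable continuum model of acetonitrile, in free energy (harmonic, 1 atm), above the reactant at its lowest located minimum. The low modes after Grimme give a 25.7 kcal/mol barrier at ωB97M-V/def2-TZVP//B3LYP-D3(BJ)/ma-def2-SVP (with p functions on hydrogen) in a conductor-like polarizable continuum model of acetonitrile, in free energy (low modes after Grimme, 1 atm), above the reactant at its lowest located minimum. In the harmonic treatment, the other standard state gives a 25.5 kcal/mol barrier at ωB97M-V/def2-TZVP//B3LYP-D3(BJ)/ma-def2-SVP (with p functions on hydrogen) in a conductor-like polarizable continuum model of acetonitrile, in free energy (harmonic, 1 M), above the reactant at its lowest located minimum. With low modes after Grimme, that same standard state gives a 25.7 kcal/mol barrier at ωB97M-V/def2-TZVP//B3LYP-D3(BJ)/ma-def2-SVP (with p functions on hydrogen) in a conductor-like polarizable continuum model of acetonitrile, in free energy (low modes after Grimme, 1 M), above the reactant at its lowest located minimum.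

From where is the barrier counted? The reactant is a single molecule, so one species stands at the start of the count. The minimum at the reactant end of the path is a starting point of its own. Here the step has a 29.1 kcal/mol barrier at ωB97M-V/def2-TZVP//B3LYP-D3(BJ)/ma-def2-SVP (with p functions on hydrogen) in a conductor-like polarizable continuum model of acetonitrile, in electronic energy, above the minimum at the reactant end of the path.

Where does the step lead? The path shows a reaction energy of -24.3 kcal/mol at B3LYP-D3(BJ)/ma-def2-SVP (with p functions on hydrogen) in a conductor-like polarizable continuum model of acetonitrile, in electronic energy, between the minima at the two ends of the path. The step has a reaction energy of -25.2 kcal/mol at ωB97M-V/def2-TZVP//B3LYP-D3(BJ)/ma-def2-SVP (with p functions on hydrogen) in a conductor-like polarizable continuum model of acetonitrile, in electronic energy, between the minima at the two ends of the path.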